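`c1coc([C:6]2=[CH:9][CH2:8][N:4]=[N:2][CH2:7]2)n1`

An oxazole ring stands on C6 of the reactant `c1coc([C:6]2=[CH:9][CH2:8][N:4]=[N:2][CH2:7]2)n1`, joined through the carbon that lies between its oxygen and its nitrogen. C6 is one end of the carbon-carbon double bond of that reactant, and C9, at the other end, bears one hydrogen and no further group. Next to these two alkene carbons lie two methylene carbons, C7 bonded to C6 and C8 bonded to C9. Each methylene carbon carries one nitrogen, N2 on C7 and N4 on C8, and N2 and N4 are joined by a double bond. The atoms C6, C9, C8, N4, N2 and C7 thus close a six-membered ring, with the oxazole as its one substituent. The ring is unsymmetrical as drawn: C7 is one bond from the carbon that bears the oxazole, and C8 is two bonds from it.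

The step is written `c1coc([C:6]2=[CH:9][CH2:8][N:4]=[N:2][CH2:7]2)n1>>c1coc([C:6]([CH:9]=[CH2:8])=[CH2:7])n1.[N:2]#[N:4]`. On the right stand the diene `[CH2:8]=[CH:9][C:6](=[CH2:7])c1ncco1` and dinitrogen `[N:2]#[N:4]`. Reading across the arrow, two bonds break, C7-N2 and C8-N4, and the two nitrogens leave as one molecule. No bond forms between atoms that were apart in the reactant. Among the carbons, C7-C6 rises to a double bond and C9-C8 rises to a double bond, while C6-C9 drops to a single bond. N4-N2 becomes a triple bond. The oxazole stays attached to C6, which is now an inner carbon of the diene, with C7 and C9 as its neighbours in that chain. The drawings give these changes and nothing of the energy they cost, so the question is how high the saddle point between the two ends of the path stands.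

Energies are electronic, at B3LYP-D3(BJ)/def2-SVP; the barrier is counted from the minimum at the reactant end of the path; each number in a solvent rests on single points at the gas-phase geometries and is set against the gas phase; 0.5 kcal/mol or less counts as about the same. For the path that carries the ring into the diene and dinitrogen, the calculation arrives at a barrier of 9.4 kcal/mol in the gas phase. In the conductor-like model acetonitrile raises the barrier by 1.9 kcal/mol and toluene raises it by 1.1 kcal/mol. In SMD acetonitrile raises the barrier by 2.8 kcal/mol and toluene raises it by 1.6 kcal/mol. The two continuum models part most for acetonitrile: SMD gives a barrier 0.9 kcal/mol higher than the conductor-like model. Every atom of the six-membered ring of the reactant carries a label, and the oxazole carries none. Charges are IAO charges. The labelled atoms are, as drawn, the four ring carbons C6, C7, C8 and C9 and the two ring nitrogens N2 and N4, at which C7-N2 and C8-N4 break, C7-C6 and C9-C8 rise to double bonds, C6-C9 drops to a single bond and N4-N2 becomes a triple bond. At the transition state the labelled atoms bear about as much charge, signs aside, as at the reactant end of the path. In every 100 steps computed alike whose labelled atoms bear about as much charge, signs aside, at the transition state, acetonitrile in the conductor-like model lowers the barrier in 55, raises it in 12 and leaves it about the same in 33: this step belongs to the 12 with the higher barrier; in SMD acetonitrile raises this step's barrier.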